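Start at the carbonyl of `C[B:5](C)[C:3](C)(C)[C:6](CC#N)=[O:9]`, the way you would read any ketone you were about to use. On one side, C6 carries the cyanomethyl group. On the other side sits C3, a carbon with two methyl groups and a boron, B5, which has two methyl groups of its own. Boron and the carbonyl oxygen O9 are therefore close neighbours in the drawing, with C3 and C6 as the link between them. Nothing on C3 or on B5 changes anywhere in this set of four ketones, so the whole comparison rests on one position.

Here is the step as drawn: `C[B:5](C)[C:3](C)(C)[C:6](CC#N)=[O:9]>>C[B:5](C)[O:9][C:6](CC#N)=[C:3](C)C`. Boron walks from carbon to oxygen. B5-O9 forms and B5-C3 breaks. C3-C6 rises to a double bond, and C6-O9 drops to a single bond. The product keeps its two methyl groups on C3 and now has boron on oxygen, with the group on C6 still in place. All four members do this same shift.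

The position that varies is the group on C6, which stands directly on the carbonyl carbon. Besides the cyanomethyl ketone, the set holds `CCC(=O)C(C)(C)B(C)C`, the ethyl member, `CB(C)C(C)(C)C(=O)C1CC1`, the cyclopropyl member, and `CB(C)C(C)(C)C(=O)c1ccco1`, the 2-furyl member.

These sort into two pairs by eye. Ethyl and cyanomethyl are open chains, and each reaches the carbonyl through a methylene carbon. They differ at the far end of the chain, where ethyl has a methyl group and cyanomethyl has a cyano group. Cyclopropyl and 2-furyl are rings, each bound through a ring carbon. The cyclopropyl ring has three carbons, and the 2-furyl ring has five atoms, one of them oxygen, which stands right beside the carbon of attachment.

From the structures alone, one would expect the group on C6 to matter through what it does to the carbonyl oxygen and to the forming double bond. The forecaster reasoned that O9 would have to act as a donor toward boron. The forecaster argued that a group feeding electron density into the carbonyl would make O9 a better partner. The forecaster expected that the 2-furyl group would be the strongest donor of the four and give the lowest barrier, because its ring oxygen would push into the carbonyl. The forecaster expected that the cyclopropyl group would come next, since its bent bonds should give less than the 2-furyl ring. The ethyl group would then be a plain reference in third place. The forecaster thought that the cyano group would pull density out of the carbonyl and put the cyanomethyl member highest.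

Time for numbers. For all that comes now, unless something else is named, an energy here is an electronic energy at ωB97M-V/def2-TZVP on geometries from B3LYP-D3(BJ)/def2-SVP in the gas phase and a barrier is counted from the reactant at its lowest located minimum.

The blind forecast that the barriers would rise in the order the 2-furyl member, the cyclopropyl member, the ethyl member and the cyanomethyl member does not hold: in rising order of the barrier in electronic energy above the reactant at its lowest located minimum at ωB97M-V/def2-TZVP//B3LYP-D3(BJ)/def2-SVP in the gas phase: the cyclopropyl member, 8.6 kcal/mol; the ethyl member, 9.7 kcal/mol, and the 2-furyl member, 10.4 kcal/mol, about the same; the cyanomethyl member, 13.8 kcal/mol.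

All four members span a range of 5.2 kcal/mol between the lowest and the highest value of the barrier in electronic energy above the reactant at its lowest located minimum at ωB97M-V/def2-TZVP//B3LYP-D3(BJ)/def2-SVP in the gas phase in the series.

A barrier on its own tells a chemist only part of the story, so it helps to set one other quantity at a time beside it. The energy of the whole step comes up next. In rising order of the reaction energy in electronic energy between the reactant and the product, each at its lowest located minimum at ωB97M-V/def2-TZVP//B3LYP-D3(BJ)/def2-SVP in the gas phase: the ethyl member, -20.5 kcal/mol, and the cyanomethyl member, -19.8 kcal/mol, about the same; the 2-furyl member, -18.6 kcal/mol, and the cyclopropyl member, -18.6 kcal/mol, about the same.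

Does the reaction energy go along with the barrier here?

Among the four members, in every pair that differs in both, the lower barrier in electronic energy above the reactant at its lowest located minimum at ωB97M-V/def2-TZVP//B3LYP-D3(BJ)/def2-SVP in the gas phase goes with the higher reaction energy between the reactant and the product, each at its lowest located minimum; in two further pairs the barrier differs though the reaction energy does not.

Now to the transition state itself. Charges are IAO charges and bond orders are Wiberg bond orders in the IAO basis, at B3LYP-D3(BJ)/def2-SVP. The transition state is central in all four members.

How long is the new bond B5-O9 at that point? In rising order of the length of B5-O9 at the transition state: the cyclopropyl member, 1.55 Å, and the 2-furyl member, 1.56 Å, and the ethyl member, 1.56 Å, about the same; the cyanomethyl member, 1.60 Å. And the bond being broken, B5-C3? In rising order of the length of B5-C3 at the transition state: the cyanomethyl member, 1.87 Å; the 2-furyl member, 1.92 Å, and the ethyl member, 1.93 Å, and the cyclopropyl member, 1.95 Å, about the same.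

The remaining thing to read at this geometry is where the charge sits on the atoms that trade partners, taking the two chains and then the two rings. The oxygen O9 bears a charge of -0.36 e on O9 at the transition state of the cyanomethyl member, beside a charge of -0.38 e on O9 at the transition state of the ethyl member. In the two ring members, O9 bears a charge of -0.40 e on O9 at the transition state of the cyclopropyl member and a charge of -0.39 e on O9 at the transition state of the 2-furyl member. Boron in the two chain members bears a charge of 0.30 e on B5 at the transition state of the cyanomethyl member and a charge of 0.31 e on B5 at the transition state of the ethyl member. Boron in the two ring members bears a charge of 0.31 e on B5 at the transition state of the cyclopropyl member and a charge of 0.31 e on B5 at the transition state of the 2-furyl member.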